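`CC(=O)Oc1cccc(-[c:7]2[n:8][s:1][c:4](=O)[o:5]2)c1`

I start with the bonds that have to break, C7-O5 and S1-C4, in this step: `CC(=O)Oc1cccc(-[c:7]2[n:8][s:1][c:4](=O)[o:5]2)c1>>CC(=O)Oc1cccc([C:7]#[N+:8][S-:1])c1.O=[C:4]=[O:5]`. I read the left side. The reactant holds a five-membered ring. Walking around it, I meet C7, N8, S1, C4 and O5, and C4 carries a second oxygen outside the ring. C7 also holds the benzene ring with its ester group, and nothing in that part changes as drawn. Both bonds that break lie in the five-membered ring. Now the right side. C4 and O5 leave as part of carbon dioxide, and C4-O5 is drawn there as a double bond. C7 and N8 stay joined, drawn with a triple bond. S1 stays on N8, with a positive formal charge on N8 and a negative one on S1.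

As drawn, from left to right, this step is a loss of carbon dioxide from a 1,3,4-oxathiazol-2-one to a nitrile sulfide.

Three things stay open for me. How high is the saddle point? From which minimum do I count it? What happens to the number when I change the level and keep the geometries?

I fix my terms before I touch an energy: energies are given in electronic energy at ωB97M-V/def2-TZVP//B3LYP-D3(BJ)/def2-SVP in the gas phase, unless something else is named, and a barrier is counted from the reactant at its lowest located minimum. For this step the calculation finds a barrier of 41.6 kcal/mol in electronic energy above the reactant at its lowest located minimum at ωB97M-V/def2-TZVP//B3LYP-D3(BJ)/def2-SVP in the gas phase.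

Now the starting point. One molecule goes in, with no second partner to keep apart from it. The path has a minimum at its reactant end, and that minimum is a starting point of its own. Counted from there, the step shows a barrier of 41.6 kcal/mol in electronic energy above the minimum at the reactant end of the path at ωB97M-V/def2-TZVP//B3LYP-D3(BJ)/def2-SVP in the gas phase.

Now the level. I hold the saddle point and the minima as they are and change the method for the energy. The barrier in electronic energy above the reactant at its lowest located minimum in the gas phase, always with the saddle point and the minima on both sides as optimised at B3LYP-D3(BJ)/def2-SVP, comes to 34.0 kcal/mol at B3LYP-D3(BJ)/def2-SVP, 34.6 kcal/mol at B3LYP/6-31G(d), 34.5 kcal/mol at B3LYP-D3(BJ)/6-31G(d), 40.5 kcal/mol at M06-2X/def2-TZVP and 41.6 kcal/mol at ωB97M-V/def2-TZVP. I set the levels against the one that made the geometries, one at a time. To begin, set against B3LYP-D3(BJ)/def2-SVP, B3LYP/6-31G(d)//B3LYP-D3(BJ)/def2-SVP moves the barrier, counted from the reactant at its lowest located minimum, by 0.6 kcal/mol, which counts as about the same, both in electronic energy in the gas phase. In turn, set against B3LYP-D3(BJ)/def2-SVP, B3LYP-D3(BJ)/6-31G(d)//B3LYP-D3(BJ)/def2-SVP moves the barrier, counted from the reactant at its lowest located minimum, by 0.5 kcal/mol, which counts as about the same, both in electronic energy in the gas phase. And for the third, set against B3LYP-D3(BJ)/def2-SVP, M06-2X/def2-TZVP//B3LYP-D3(BJ)/def2-SVP raises the barrier, counted from the reactant at its lowest located minimum, by 6.5 kcal/mol, both in electronic energy in the gas phase.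

Where does the step lead? I close with the two ends of the path. The step has a reaction energy of 8.7 kcal/mol in electronic energy between the minima at the two ends of the path at B3LYP-D3(BJ)/def2-SVP in the gas phase. It has a reaction energy of 17.5 kcal/mol in electronic energy between the minima at the two ends of the path at ωB97M-V/def2-TZVP//B3LYP-D3(BJ)/def2-SVP in the gas phase.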